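What does it cost to close a five-membered ring across these two molecules?

The step as drawn is `O=C(C(F)(F)F)/[CH:4]=[S+:2]/[O-:9].C[C:8](C)=[CH:5]CC#N>>C[C:8]1(C)[C@@H:4](C(=O)C(F)(F)F)[S:2][O:9][C@H:5]1CC#N`. The step drawn here, read from left to right, is a 1,3-dipolar cycloaddition of a sulfine (a thiocarbonyl oxide) to an alkene. This sulfine has two forms, and this step starts from the one with the larger group on carbon across from the oxygen; its barrier and reaction energy count from that form alone. Partner A is `O=C(/[CH:4]=[S+:2]/[O-:9])C(F)(F)F`, which bears S2, C4 and O9, and partner B is `C[C:8](C)=[CH:5]CC#N`, which bears C5 and C8.

Which bonds have to change? Two bonds must form, C4-C8 and O9-C5, and they complete a ring of S2, O9, C5, C8 and C4. C4-S2 drops to a single bond, and C8-C5 drops to a single bond. In partner A, S2 carries a formal plus charge and O9 a formal minus charge; the product has neither.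

Which groups sit on the reacting atoms? C4 bears a hydrogen and a carbonyl group that carries a trifluoromethyl group. C8 bears two methyl groups, and C5 bears a hydrogen and the cyanomethyl group.

What does the transition state look like? It is endo, with the carbonyl group on C4 s-cis to the C4-S2 double bond, and the reacting atoms form a ring of five atoms. The optimised structure has 2.36 Å for C4-C8 and 2.05 Å for O9-C5 at the transition state. The new bonds end as C4-C8 at 1.57 Å at the product end of the path and O9-C5 at 1.43 Å.

How far has each bond come? Here, by bond order is meant the Wiberg bond order in the IAO basis, by charge the IAO charge, at B3LYP-D3(BJ)/def2-SVP. C4-C8 has made 33% of its change in bond order at the transition state, and O9-C5 has made 39% of its change in bond order. The three bonds losing order stand at a bond order of 1.24 for C4-S2, a bond order of 1.41 for C8-C5 and a bond order of 1.15 for S2-O9.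

Does the change run through one stretch of the path? Along the path the bonds change in one stage, with a synchronicity of 0.93 at the transition state.

Where between reactant and product does this point lie? On average the two forming bonds stand at 36% of their change in bond order at the transition state, and this is an early transition state.

Which partner gives electrons? The gap from the HOMO of partner A to the LUMO of partner B at B3LYP-D3(BJ)/def2-SVP, 8.0 eV, is larger than the gap from the HOMO of partner B to the LUMO of partner A at B3LYP-D3(BJ)/def2-SVP, 3.0 eV. At the saddle point, partner B has given up 0.21 e of charge at the transition state.

How high is the climb? In what comes next, unless something else is named, barriers are counted from the complex of the two partners and given in electronic energy, in the gas phase, at B3LYP-D3(BJ)/def2-TZVP//B3LYP-D3(BJ)/def2-SVP. The calculation gives a barrier that comes to 21.5 kcal/mol in electronic energy above the complex of the two partners at B3LYP-D3(BJ)/def2-TZVP//B3LYP-D3(BJ)/def2-SVP in the gas phase.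

What does it cost to bend each partner into shape? The electronic distortion energy of partner B at B3LYP-D3(BJ)/def2-SVP in the gas phase, 10.6 kcal/mol, is smaller than that of partner A, 14.4 kcal/mol. Against that cost stands an electronic interaction energy of -19.0 kcal/mol between the two distorted partners at the transition state at B3LYP-D3(BJ)/def2-SVP in the gas phase.

Where does the step end? In the calculation, the ring closes with a reaction energy of -16.9 kcal/mol in electronic energy between the minima at the two ends of the path at B3LYP-D3(BJ)/def2-TZVP//B3LYP-D3(BJ)/def2-SVP in the gas phase. B3LYP-D3(BJ)/def2-TZVP puts this step's reaction energy too high: on the same geometries ωB97M-V/def2-TZVP gives -29.2 kcal/mol.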